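`N[c:9]1[cH:2][c:3](N)[nH][c:7]1N`

Which bonds must be made and broken, and between which of C7, C3, C9 and C2, in `N[c:9]1[cH:2][c:3](N)[nH][c:7]1N>>N[C:9]1=[CH:2][C@:3]2(N)N[C@:7]12N`? The class of this step gathers steps that start from one molecule, drawn from two public data sets and recomputed at one level, in each of which, as here, a carbon-carbon bond forms, an aromatic carbon-carbon bond becomes a double bond, two aromatic carbon-carbon bonds become single bonds and two aromatic carbon-nitrogen bonds become single bonds. The class takes in which changing bonds share an atom and leaves out all else in a structure; in size the members go up to 9 non-hydrogen atoms.

C7-C3 is the one bond to be made: it forms between the two carbons that flank the ring nitrogen. The drawn structures break none. The reactant is a five-membered ring of four carbons and one nitrogen, with a hydrogen on the ring nitrogen, which stands between C3 and C7. C9 joins C7 to C2, and C2 joins C9 to C3. Amino groups sit on C3, C7 and C9, and C2 carries a hydrogen. C7-C9 drops to a single bond, C9-C2 rises to a double bond, and C3-C2 drops to a single bond. The product has two new rings that share C7-C3: an all-carbon four-membered ring of C7, C9, C2 and C3, holding the double bond C9-C2, and a three-membered ring of C3, C7 and the nitrogen. C3 and C7 are now saturated carbons, each bearing its amino group, the ring nitrogen and the other carbon of the new bond; C9 bears its amino group on the double bond, and C2 its hydrogen.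

In this class one molecule passes through the saddle point; level, geometries and harmonic frequencies: B3LYP-D3(BJ)/def2-SVP, gas phase; both barriers count from the minimum at the reactant end of the path. To the electronic barrier is added the change in zero-point energy, the energy that a molecule's vibrations keep even at absolute zero. This step's barrier goes from 81.0 kcal/mol in electronic energy to 78.9 kcal/mol with zero-point energy: by -2.1 kcal/mol. The class is counted over 58 steps: their median correction is -2.4 kcal/mol, and four in five of them fall between -2.9 kcal/mol and -1.6 kcal/mol; the step told here lies inside that range. The rule to carry over: electronic barrier less 2.4 kcal/mol gives the barrier with zero-point energy, within 0.8 kcal/mol for at least four in five counted steps. For this step the median correction gives 78.6 kcal/mol, the computed barrier 78.9 kcal/mol: a gap of 0.3 kcal/mol, inside the margin.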